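`c1c(C)nn(c1C(=O)[NH:1][CH:5]1[CH2:3][CH2:7][N:6]([C@H:4](c2ccc(C#N)cc2)c2cccnc2)[CH2:2][CH2:8]1)C`

The ring C3-C7-N6-C2-C8-C5 is the part that moves, and you asked what that motion costs. Here is the molecule: `c1c(C)nn(c1C(=O)[NH:1][CH:5]1[CH2:3][CH2:7][N:6]([C@H:4](c2ccc(C#N)cc2)c2cccnc2)[CH2:2][CH2:8]1)C`

N6 carries C4, which bears a pyridine ring and a benzene ring with a nitrile, and C5 carries the amide nitrogen N1, whose carbonyl leads to a methylated pyrazole. What happens here is a piperidine ring passing out of its chair. The chair is the one in which C4 on N6 is equatorial and N1 on C5 is axial, and the path starts from this chair, which need not be the lower one. The geometries and energies stem from a neural network potential named OrbMol v2.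

A forecaster saw the drawing and the motion and reasoned from them. The forecaster judged this chair the less favourable one, with N1 on C5 suffering gauche contacts against the axial hydrogens across the ring, while the bulky carbon C4 with its aryl rings sat comfortably outward on N6 and seemed likely to stay there at little cost. The forecaster then took the familiar climb of a plain saturated ring of this size to its half-chair-like crest and its twist form as the reference. The ring nitrogen seemed to soften the torsions around N6, and the axial amide seemed to lift the start and shed part of its strain on the way up, both trimming the barrier, though the forecaster mistakenly held that the large group on N6 resisted flattening at nitrogen, which a bulky group usually makes easier. The end state looked set to earn an extra gain, since in a boat-like form C5 and N6 approached each other across the ring, letting the amide hydrogen on N1 point at the lone pair of N6. In the gas phase, with nothing competing, that transannular hydrogen bond seemed worth a real stabilisation despite the strained geometry. The forecaster therefore settled on a crest somewhat below that of the plain ring and an end state well below the plain twist form.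

Now for what the calculation found. The two minima are a chair and a boat-like form. The ring's puckering amplitude moves from 0.57 Å through 0.61 Å at the top of the barrier to 0.74 Å. The sum of the three bond angles at N6 goes from about 330° in the chair to 348° at the top of the barrier and to about 345° in the boat-like form. The zero is the starting minimum, with gas-phase electronic energy, except where stated. The calculation yields a barrier of 9.6 kcal/mol in electronic energy. The barrier comes from one starting conformer. The guess for the barrier in electronic energy, 9.5 kcal/mol, was 0.1 kcal/mol too low. The potential mimics ωB97M-V in def2-TZVPD. The same step comes with 11.2 kcal/mol as the free energy of activation at 298 K (low modes after Grimme). The boat-like form is held by a return barrier of 4.0 kcal/mol in electronic energy. The end lies 5.6 kcal/mol above the start in electronic energy. The guess for the end minus the start in electronic energy, 3.0 kcal/mol, lay 2.6 kcal/mol too low. The free energy of the step at 298 K comes to 7.1 kcal/mol. The inverted chair lies beyond this step and was not calculated.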